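Start with what the drawing tells you. In `[CH3:9][C:1]1=[C:4]([CH:5]=[O:2])CCCC1` the methyl carbon C9 sits on the ring carbon C1, C1 is double-bonded to the ring carbon C4, and C4 carries the carbonyl carbon C5 with its oxygen O2. The step as drawn is `C1CC[C:4]([CH:5]=[O:2])=[C:1]([CH3:9])C1>>C1CC/[C:4](=[CH:5]/[OH:2])[C:1](=[CH2:9])C1`. H9-C9 breaks and H9-O2 forms. Now read along the chain: C9-C1 rises to a double bond, C1-C4 drops to a single bond, C4-C5 rises to a double bond and C5-O2 drops to a single bond. You arrive at `[CH2:9]=[C:1]1CCCC/[C:4]1=[CH:5]/[OH:2]`, with a methylene end on C1 and a hydroxyl group on C5.

What has been changed in the second member? The group on C5: a hydrogen in the first member, a trifluoromethyl group in `[CH3:9][C:1]1=[C:4]([C:5](=[O:2])C(F)(F)F)CCCC1`. Where does that group stand? It stands on C5, directly next to O2, the atom that takes up H9.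

What would you expect from these structures? The forecaster reasoned that strong electron withdrawal next to a carbonyl would be destabilizing at C5. That penalty should largely lift once C5 becomes an ordinary enol carbon with a hydroxyl group. A transition state with much enol character should already share that relief. The forecaster judged that this would outweigh a conformational cost for the group. The forecaster expected the trifluoromethyl member to have the lower barrier, and it guessed a figure for the gap.

What follows is electronic energy at ωB97M-V/def2-TZVP on geometries from B3LYP-D3(BJ)/def2-SVP in the gas phase, with each barrier counted from the reactant at its lowest located minimum, wherever nothing else is named. The direction of the effect: the blind forecast that the trifluoromethyl member would have the lower barrier holds: the barrier in electronic energy above the reactant at its lowest located minimum at ωB97M-V/def2-TZVP//B3LYP-D3(BJ)/def2-SVP in the gas phase for the trifluoromethyl member, 31.1 kcal/mol, is lower than that for the hydrogen member, 33.2 kcal/mol. The blind forecast of 2.0 kcal/mol for the gap by which the trifluoromethyl member would lie below the other, both barriers taken in electronic energy above the reactant at its lowest located minimum at ωB97M-V/def2-TZVP//B3LYP-D3(BJ)/def2-SVP in the gas phase, came out 0.1 kcal/mol too small, which counts as a hit.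

How do the two members stand, then, one against the other? The barrier in electronic energy above the reactant at its lowest located minimum at ωB97M-V/def2-TZVP//B3LYP-D3(BJ)/def2-SVP in the gas phase of the trifluoromethyl member lies 2.1 kcal/mol below that of the hydrogen member.

Now look inside each transition state. By bond order is meant the Wiberg bond order in the IAO basis, at B3LYP-D3(BJ)/def2-SVP. The trifluoromethyl group stands beside O2. The bond to ask about is H9-O2, and with it H9-C9. How far has each come? H9-C9 and H9-O2 are about equally far along at the transition state of the hydrogen member, and H9-C9 and H9-O2 are about equally far along at the transition state of the trifluoromethyl member. Set the two members side by side, and the two members are about the same in the mean share of their change in bond order that the two forming and breaking bonds have made, the share of its change in bond order that H9-O2 has made, the share of its change in bond order that H9-C9 has made and the synchronicity, all at the transition state.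

Where on the path does the saddle point sit? The transition state is central in both members.

And where does the step end? The reaction energy in electronic energy between the reactant and the product, each at its lowest located minimum at ωB97M-V/def2-TZVP//B3LYP-D3(BJ)/def2-SVP in the gas phase for the trifluoromethyl member, 9.3 kcal/mol, is lower than that for the hydrogen member, 14.9 kcal/mol.

One last look, with the method that supplied the geometries: the barrier in electronic energy above the reactant at its lowest located minimum at B3LYP-D3(BJ)/def2-SVP in the gas phase for the trifluoromethyl member, 28.3 kcal/mol, is lower than that for the hydrogen member, 30.2 kcal/mol.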